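A: Let us begin with the drawing. `O=C(Nc1cc(F)c(F)c(F)c1)c1cc(Br)c(F)c(S(=O)(=[O:3])[N:7]2[CH2:4][CH2:9][CH:1]([OH:6])[CH2:2][CH2:5]2)c1`

B: I start at the far end, at the fluorinated phenyl ring. Its ring carbon holds an amide nitrogen, and that nitrogen carries a hydrogen and joins the carbonyl group.

A: The carbonyl carbon sits on a central benzene ring. Walking around that ring, we meet a bromine, then a fluorine, then the sulfonyl group beside that fluorine.

B: The sulfur holds O3 and another oxygen, and its remaining bond runs to N7.

A: N7 belongs to a saturated ring, and that ring is the moving part: the chain C2-C5-N7-C4-C9-C1, with the bond C1-C2 joining its ends.

B: C4 and C5 flank N7, while C9 and C2 flank C1. C1 stands across the ring from N7 and carries the hydroxyl group, O6 with H6.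

A: The step is a piperidine ring leaving its chair.

B: The drawing leaves several things open. How does O6 stand at the start, and which shapes bound the step?

A: In the chair, O6 on C1 is equatorial. The two minima are a chair and a twist-boat.

B: How deep is the fold of the ring along the way?

A: The total pucker of the ring is 0.56 Å in the chair, 0.53 Å at the saddle point and 0.74 Å in the twist-boat.

B: Does N7 keep its shape as the ring moves?

A: At the saddle point the angle sum at N7 comes to 343°; it is about 355° in the chair and about 355° in the twist-boat.

B: The hydroxyl group and the sulfonyl group lie at opposite ends of the ring. Does H6 ever reach O3?

A: The contact H6···O3 is 5.3 Å in the chair, 2.2 Å at the saddle point and 2.1 Å in the twist-boat.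

B: And what does the motion cost, and where does it finish?

A: Gas phase and electronic energy hold throughout, and the start of the turn is the zero. OrbMol v2 mimics ωB97M-V/def2-TZVPD; it is a neural network potential and no DFT calculation; only one starting conformer was followed.

B: The ring makes a climb of 9.0 kcal/mol to the saddle point. From there it descends, and the twist-boat lies behind a return barrier of 5.4 kcal/mol.

A: Counted from the start, the final form is 3.6 kcal/mol higher.

B: The step stops short of the other chair, which was not computed.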